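`FC(F)(F)[C:1]#[N+:4][O-:7].C[C:3](C)=[CH:5]C(=O)C(F)(F)F`

Notes to self on this one. Start with the ring. The reacting atoms form a ring of five: C1, N4 and O7 come from one partner, C3 and C5 from the other. The reaction as drawn is `FC(F)(F)[C:1]#[N+:4][O-:7].C[C:3](C)=[CH:5]C(=O)C(F)(F)F>>C[C:3]1(C)[O:7][N:4]=[C:1](C(F)(F)F)[C@@H:5]1C(=O)C(F)(F)F`. The step drawn here, read from left to right, is a 1,3-dipolar cycloaddition of a nitrile oxide to an alkene.

Go through the partners atom by atom. The nitrile oxide is `FC(F)(F)[C:1]#[N+:4][O-:7]`: C1 carries a trifluoromethyl group and is drawn with a triple bond to N4, N4 has the formal positive charge, and O7 on N4 has the formal negative charge. The alkene is `C[C:3](C)=[CH:5]C(=O)C(F)(F)F`: C3 carries two methyl groups and a double bond to C5, and C5 carries one hydrogen and a carbonyl group that bears a second trifluoromethyl group.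

Now the drawn product, `C[C:3]1(C)[O:7][N:4]=[C:1](C(F)(F)F)[C@@H:5]1C(=O)C(F)(F)F`. Walk round its ring: C1, N4, O7, C3, C5, and back to C1. Two bonds form, C1-C5 and O7-C3. C5-C3 drops to a single bond. C1-N4 is drawn triple on the left and double on the right, and O7-N4 is drawn single on both sides. The trifluoromethyl group stays on C1, the two methyl groups stay on C3, and the carbonyl group stays on C5. C1 and C5 are neighbours in the new ring, each with a fluorinated group. The shape of the transition state is s-cis: the non-reacting carbonyl group on C5 has its oxygen on the same side of its bond to C5 as the double bond C5-C3.

Two conventions to keep straight from here on. Energies come next, and what follows is electronic energy at B3LYP-D3(BJ)/def2-SVP in the gas phase, with each barrier counted from the complex of the two partners, wherever nothing else is named. For the bond numbers, the charges are IAO charges and the bond orders are of Wiberg's kind, in the IAO basis.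

The bonds to watch are C1-C5 and O7-C3. Where on the path does the transition state lie? 32% of the stretch of the path in which the bonds change lies before the transition state. Now C1-C5 and O7-C3: the point at 32% of the stretch of the path in which the bonds change has an electronic energy at B3LYP-D3(BJ)/def2-SVP in the gas phase of 14.7 kcal/mol above the complex of the two partners, with 2.26 Å for C1-C5 (bond order 0.27), 2.30 Å for O7-C3 (0.21).

How high is the barrier for this step? The calculation gives a barrier that comes to 14.7 kcal/mol above the complex of the two partners, in electronic energy at B3LYP-D3(BJ)/def2-SVP in the gas phase. Next to it stands a barrier that comes to 17.2 kcal/mol above the complex of the two partners, in electronic energy at ωB97M-V/def2-TZVP//B3LYP-D3(BJ)/def2-SVP in the gas phase.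

Early or late, then? Early or late is judged here by the bond orders: on average the two forming bonds have come 26% of their way at the transition state (early under 40%, late over 60%), which makes it early; the place on the way, in per cent of the stretch, is a second measure. The path runs in one stage.

Back to C1-C5 and O7-C3 once more, now on the far side of the transition state: the point at 99% of the stretch of the path in which the bonds change has an electronic energy at B3LYP-D3(BJ)/def2-SVP in the gas phase of 27.4 kcal/mol below the complex of the two partners, with 1.57 Å for C1-C5 (bond order 0.94), 1.58 Å for O7-C3 (0.81). At 99% of that stretch the path is not yet at its end: the energy there lies 8.7 kcal/mol above the minimum at the product end of the path. The step as a whole comes with a reaction energy that comes to -36.1 kcal/mol between the minima at the two ends of the path, in electronic energy at B3LYP-D3(BJ)/def2-SVP in the gas phase. B3LYP-D3(BJ)/def2-SVP puts this step's reaction energy too high: on the same geometries ωB97M-V/def2-TZVP gives -46.2 kcal/mol.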